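`Cc1nnc(-[c:11]2c(-c3nnc(C4(C(F)(F)F)CC4)o3)[n:5][n:1](-[c:2]3[c:4]([Cl:3])cc(Cl)c[cH:8]3)[c:7]2-[c:10]2ccc(Cl)c[cH:6]2)o1`

A chlorophenyl group on C7 and a chlorine, Cl3, on C4 sit on either side of the bond that moves in this pyrazole.

`Cc1nnc(-[c:11]2c(-c3nnc(C4(C(F)(F)F)CC4)o3)[n:5][n:1](-[c:2]3[c:4]([Cl:3])cc(Cl)c[cH:8]3)[c:7]2-[c:10]2ccc(Cl)c[cH:6]2)o1`

That bond is N1-C2, running from the pyrazole nitrogen to the dichlorophenyl ring. The step is a rotation about the bond between two aromatic rings, by way of the flat form. Of the four atoms beside the axis, N5 is bare, C7 bears an aryl ring, C8 bears a hydrogen and C4 bears a chlorine. In the flat form C7 lines up with C8, and N5 with C4. As the dichlorophenyl ring swings, the group joined through C7-C10 turns along with it. The other way through the plane, with C7 facing C4, was not computed.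

Before any calculation, the forecaster took this passage as the easier way through, with the small hydrogen H8 meeting the bulky side and the chlorine meeting the unsubstituted nitrogen. Even so, the forecaster judged the cost real, for H8 must press against C10 and the ortho region of the neighbouring aryl group, which can turn edge-on but cannot escape. Cl3 was also expected to come near N5, bringing the chlorine's electron density against the nitrogen lone pair and adding a further charge. The forecaster gave little credit to conjugation regained in the flat form, reasoning that the ortho chlorine and the twisted pyrazole weaken it. Loss of the offset stacking between the neighbouring aryl rings at the start was counted as a further push on the barrier. The forecaster therefore settled on a moderate barrier, and pictured the minimum as well twisted, held there by the ortho chlorine and the neighbouring aryl group, short of a right angle.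

Now for the calculation. Energies are electronic, for the gas phase, and a barrier counts from the starting minimum. OrbMol v2, a neural network potential taught on ωB97M-V/def2-TZVPD results, gave the structures and energies; only one starting conformer was followed. The calculation gives a 12.4 kcal/mol barrier and 11.0 kcal/mol for the reverse step. The end lies 1.4 kcal/mol above the start. The forecast of 10.0 kcal/mol for the barrier was 2.4 kcal/mol too low. C10···H8 at 2.20 Å is the closest contact on its side at the saddle point. Then the other edge: the nearest approach on that side is N5···Cl3 at 2.81 Å. The angle N5-N1-C2 reads 119° at the saddle point, against 119° before the turn and 120° after the turn. N1-C2 goes from 1.42 Å before the turn to 1.44 Å at the saddle point and to 1.42 Å after the turn. The torsion C7-N1-C2-C4 measures -177° at the saddle point. The angle between the two ring planes reads 2° at the saddle point, against about 70° before the turn and about 75° after the turn. The forecast of 66° for the twist at the start was about 4° too narrow.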